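`O=[N+]([O-])/[CH:3]=[CH:2]/[CH:1]=[CH2:7].O=C(C(F)(F)F)[CH:4]=[CH2:9]>>O=C(C(F)(F)F)[C@H:4]1[CH2:7][CH:1]=[CH:2][C@@H:3]([N+](=O)[O-])[CH2:9]1`

`C/[CH:3]=[CH:2]/[CH:1]=[CH2:7].O=C(C(F)(F)F)[CH:4]=[CH2:9]>>C[C@@H:3]1[CH:2]=[CH:1][CH2:7][C@H:4](C(=O)C(F)(F)F)[CH2:9]1`

Taken from left to right as drawn, each of the two reactions is a Diels-Alder reaction.

One group separates the two structures: the nitro member has a nitro group on C3, and the methyl member has a methyl group there. Each left-hand side holds two molecules. One is the diene, a four-carbon chain running C7, C1, C2, C3, with double bonds C7-C1 and C2-C3 and a methylene end at C7. The other partner, in both members, has a double bond C4-C9, with a trifluoroacetyl group on C4 and a methylene end at C9. Each right-hand side holds one molecule, a six-membered carbon ring running C4, C7, C1, C2, C3, C9 and back to C4.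

Bond changes, for both members: two new bonds appear, as C7-C4 forms and C3-C9 forms. C7-C1, C2-C3 and C4-C9 each drops to a single bond, and C1-C2 rises to a double bond, the one double bond in the ring. No pair of bonded atoms comes apart entirely.

Where the changed group sits: directly on C3, an atom whose bonds change, on each side of each reaction. On the left-hand side, C3 is the diene end opposite C7. On the right-hand side, C3 is a ring carbon bonded to C2 and C9.

Either member's reaction energy is a difference between the separate, relaxed molecules of the two sides: right-hand side less left-hand side; only the kind of energy changes; level and medium stay B3LYP-D3(BJ)/def2-SVP and the gas phase; the structures of reactants and products were optimised once, at B3LYP-D3(BJ)/def2-SVP, and their harmonic frequencies come from that level too; reaction energies are ranked with their signs, the more negative being the lower, and not ranked at 1.0 kcal/mol or less apart; each free energy is that of ideal gases at 1 atm and 298.15 K; where two molecules become one, the free motion of two is traded for vibration in one, and the entropy so lost puts the reaction energy in free energy above the electronic one.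

The reaction energies in electronic energy are -44.5 kcal/mol (the nitro member) and -44.1 kcal/mol (the methyl member); the two differ by 0.4 kcal/mol: too close to call.

In free energy, -25.5 kcal/mol is computed as the reaction energy of the nitro member, -24.4 kcal/mol as that of the methyl member; the difference comes to 1.1 kcal/mol, and the lower value belongs to the nitro member.

On paper, the methyl member's reaction forwards and the nitro member's backwards add up to an exchange, whose energy is the methyl member's reaction energy less the nitro member's.

As the kind of energy changes, the nitro member's reaction energy shifts by +19.0 kcal/mol, the methyl member's by +19.7 kcal/mol; the difference reads +0.4 kcal/mol in electronic energy and +1.1 kcal/mol in free energy and so changes by 0.7 kcal/mol.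

Within the class (3,577 counted pairs from 3,821 reactions), a reaction energy shifts by 18.9 kcal/mol in the median, a difference by 0.4 kcal/mol (sizes only); eight in ten differences change by 0.8 kcal/mol at most; ranking is possible in electronic energy for 2,301 pairs: in free energy the ranking comes out the same in 2,071, opposite in none, too close to call in 230; this pair is one of the pairs counted for the class.

On a further pair from this class, the difference in electronic energy is kept as the estimate in free energy, with 0.8 kcal/mol either way covering eight cases out of ten; of the 2,301 ranked pairs the ranking survives in 2,071; for a single reaction energy the median shift is 18.9 kcal/mol: at least twice a difference's 0.4 kcal/mol; agreement between the two settings is counted; the accuracy of the harmonic treatment is a separate matter.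

The rule, applied to this pair, misses by 0.7 kcal/mol, within the 0.8 kcal/mol allowed; and a ranking is possible in free energy (the nitro member lower) but not in electronic energy.

How often such an estimate holds was counted on some computed cases of the class; for further cases it may hold less often.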